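Let us put the step on the board, `C[C:9]#[C:4][CH2:6][O:5][S:1]c1ccccc1>>C[C:9](=[C:4]=[CH2:6])[S@:1](c1ccccc1)=[O:5]`, and begin with the bonds that have to be made and broken: C9-S1 forms and C6-O5 breaks. Read along the chain of the reactant. S1 carries the phenyl ring and O5, O5 is bonded to the methylene carbon C6, C6 is bonded to C4, and C4 is joined by a triple bond to C9, which carries the methyl group. So the sulfur has to reach C9, the carbon at the other end of the triple bond from C6. In the product, C9 carries the methyl group and S1, and C9, C4 and C6 make up an allene with a methylene end. Other bonds change with these: C4-C6 rises to a double bond, O5-S1 rises to a double bond, and C9-C4, triple in the reactant, is double in the product.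

The step drawn here, read from left to right, is a [2,3]-sigmatropic rearrangement of a propargylic sulfenate to an allenyl sulfoxide. At the saddle point of this step the reacting atoms form a ring of five atoms: S1, O5, C6, C4 and C9. The saddle point and the minima on both sides were optimised at B3LYP-D3(BJ)/def2-SVP, and every other level on our board is a single point on that set of geometries. Here the level is B3LYP-D3(BJ)/def2-SVP in the gas phase, energies are told in electronic energy and a barrier is measured from the reactant at its lowest located minimum, save where something else is named.

Three questions stand open. What does a change of level do to the barrier at this saddle point, and in which direction? How high is the barrier at each level? And what sign does the reaction energy carry at each level?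

We start with a swap of basis set, and from B3LYP-D3(BJ)/def2-SVP to B3LYP-D3(BJ)/6-31G(d)//B3LYP-D3(BJ)/def2-SVP the barrier, counted from the reactant at its lowest located minimum, falls by 1.6 kcal/mol; both barriers are in electronic energy in the gas phase. A second basis set takes its place, and from B3LYP-D3(BJ)/def2-SVP to B3LYP-D3(BJ)/def2-TZVP//B3LYP-D3(BJ)/def2-SVP the barrier, counted from the reactant at its lowest located minimum, falls by 6.3 kcal/mol; both barriers are in electronic energy in the gas phase. Now the name of the functional changes too, and from B3LYP-D3(BJ)/def2-SVP to M06-2X/6-31G(d)//B3LYP-D3(BJ)/def2-SVP the barrier, counted from the reactant at its lowest located minimum, rises by 8.0 kcal/mol; both barriers are in electronic energy in the gas phase. Next on the board, from B3LYP-D3(BJ)/def2-SVP to PBE0-D3(BJ)/def2-SVP//B3LYP-D3(BJ)/def2-SVP the barrier, counted from the reactant at its lowest located minimum, rises by 1.6 kcal/mol; both barriers are in electronic energy in the gas phase. At the end of the row, from B3LYP-D3(BJ)/def2-SVP to ωB97M-V/def2-TZVP//B3LYP-D3(BJ)/def2-SVP the barrier, counted from the reactant at its lowest located minimum, rises by 1.7 kcal/mol; both barriers are in electronic energy in the gas phase.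

Now the barriers themselves, level by level. The barrier in electronic energy above the reactant at its lowest located minimum in the gas phase, always with the saddle point and the minima on both sides as optimised at B3LYP-D3(BJ)/def2-SVP, comes to 22.6 kcal/mol at B3LYP-D3(BJ)/def2-SVP, 21.0 kcal/mol at B3LYP-D3(BJ)/6-31G(d), 16.3 kcal/mol at B3LYP-D3(BJ)/def2-TZVP, 30.6 kcal/mol at M06-2X/6-31G(d), 24.2 kcal/mol at PBE0-D3(BJ)/def2-SVP and 24.3 kcal/mol at ωB97M-V/def2-TZVP.

Then the reaction energies, in the same order of levels. At the head of the row stands a reaction energy of 7.3 kcal/mol in electronic energy between the reactant and the product, each at its lowest located minimum at B3LYP-D3(BJ)/def2-SVP in the gas phase. Beside it we write a reaction energy of 4.1 kcal/mol in electronic energy between the reactant and the product, each at its lowest located minimum at B3LYP-D3(BJ)/6-31G(d)//B3LYP-D3(BJ)/def2-SVP in the gas phase. Then comes a reaction energy of -4.5 kcal/mol in electronic energy between the reactant and the product, each at its lowest located minimum at B3LYP-D3(BJ)/def2-TZVP//B3LYP-D3(BJ)/def2-SVP in the gas phase. The next entry on the board is a reaction energy of 9.9 kcal/mol in electronic energy between the reactant and the product, each at its lowest located minimum at M06-2X/6-31G(d)//B3LYP-D3(BJ)/def2-SVP in the gas phase. After that we have a reaction energy of 6.1 kcal/mol in electronic energy between the reactant and the product, each at its lowest located minimum at PBE0-D3(BJ)/def2-SVP//B3LYP-D3(BJ)/def2-SVP in the gas phase. The row closes with a reaction energy of -1.4 kcal/mol in electronic energy between the reactant and the product, each at its lowest located minimum at ωB97M-V/def2-TZVP//B3LYP-D3(BJ)/def2-SVP in the gas phase.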